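I begin with the ring on the left of this drawing: `N#C[C:5]1=[C:4](c2ccc([N+](=O)[O-])cc2)[O:2][C:8](=[O:7])[C:9]1=[O:1]>>N#C[C:5]([C:4](c1ccc([N+](=O)[O-])cc1)=[O:2])=[C:9]=[O:1].[C-:8]#[O+:7]`. The ring has five atoms. C8 carries O7 as a carbonyl oxygen and stands between the ring oxygen O2 and C9. C9 carries O1 as a second carbonyl oxygen and stands next to C5. C5 bears the cyano group. C4 bears the para-nitrophenyl group and is joined to O2. C8 therefore has two ring neighbours, O2 and C9, and both of them are reacting atoms.

Now the right side. C8 and O7 stand alone there as carbon monoxide. O2-C8 breaks, and C8-C9 breaks. The ring is gone. O2-C4 rises to a double bond, C5-C4 drops to a single bond, C9-C5 rises to a double bond, and C8-O7 rises to a triple bond. C5 keeps the cyano group. C4 keeps the aryl ring and is now a ketone carbon in an open chain.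

As drawn, from left to right, this step is a loss of carbon monoxide from a furan-2,3-dione to an alpha-oxoketene.

The drawing says nothing on the height of the saddle point. How high is the barrier? And what number does the barrier take once I leave bare electronic energy? I take these in turn.

I fix the convention now: energies are given in electronic energy at ωB97M-V/def2-TZVP//B3LYP-D3(BJ)/def2-SVP in the gas phase, unless something else is named, and a barrier is counted from the reactant at its lowest located minimum. On that footing the saddle point stands at a 27.8 kcal/mol barrier in electronic energy above the reactant at its lowest located minimum at ωB97M-V/def2-TZVP//B3LYP-D3(BJ)/def2-SVP in the gas phase.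

That is my starting number. Next I add the vibrational zero-point term. The saddle point then stands at a 24.8 kcal/mol barrier in electronic energy with zero-point energy above the reactant at its lowest located minimum at ωB97M-V/def2-TZVP//B3LYP-D3(BJ)/def2-SVP in the gas phase.

I move on to enthalpy. This step carries a 25.6 kcal/mol barrier in enthalpy above the reactant at its lowest located minimum at ωB97M-V/def2-TZVP//B3LYP-D3(BJ)/def2-SVP in the gas phase.

Free energy comes next, with every mode harmonic. The saddle point now stands at a 23.5 kcal/mol barrier in free energy (harmonic, 1 atm) above the reactant at its lowest located minimum at ωB97M-V/def2-TZVP//B3LYP-D3(BJ)/def2-SVP in the gas phase.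

Then the soft vibrations. The treatment of low modes after Grimme places each vibration's entropy between that of a harmonic oscillator and that of a free rotor, closer to the rotor the softer the vibration, while zero-point energy and enthalpy stay harmonic. With that treatment the step carries a 24.0 kcal/mol barrier in free energy (low modes after Grimme, 1 atm) above the reactant at its lowest located minimum at ωB97M-V/def2-TZVP//B3LYP-D3(BJ)/def2-SVP in the gas phase.

Now the standard state. I change it and go back to harmonic modes. The step then carries a 23.5 kcal/mol barrier in free energy (harmonic, 1 M) above the reactant at its lowest located minimum at ωB97M-V/def2-TZVP//B3LYP-D3(BJ)/def2-SVP in the gas phase. I restore the low-mode treatment and keep the new standard state. The saddle point stands at a 24.0 kcal/mol barrier in free energy (low modes after Grimme, 1 M) above the reactant at its lowest located minimum at ωB97M-V/def2-TZVP//B3LYP-D3(BJ)/def2-SVP in the gas phase.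

Last, I turn to where the step leads.

The step has a reaction energy in electronic energy between the minima at the two ends of the path at B3LYP-D3(BJ)/def2-SVP in the gas phase that comes to 22.3 kcal/mol.

It has a reaction energy in electronic energy between the minima at the two ends of the path at ωB97M-V/def2-TZVP//B3LYP-D3(BJ)/def2-SVP in the gas phase that comes to 13.5 kcal/mol.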